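I start with what is drawn: `COC(=O)[C:7]1=[C:1](c2ccc([N+](=O)[O-])cc2)[CH2:8][N:5]=[N:4][CH2:9]1>>COC(=O)[C:7]([C:1](c1ccc([N+](=O)[O-])cc1)=[CH2:8])=[CH2:9].[N:5]#[N:4]`. C1 carries the nitrophenyl ring. C7 stands next to it and carries the ester group. C8 is a methylene end on C1, and C9 is a methylene end on C7. C8 is bonded to N5, C9 is bonded to N4, and N4 and N5 share a double bond. The ring that bears the ester has six members. The step drawn here, read from left to right, is a retro-Diels-Alder loss of dinitrogen from a 3,6-dihydropyridazine to a diene.

Now the bonds. C8-N5 breaks. C9-N4 breaks. C8-C1 rises to a double bond. C7-C9 rises to a double bond. N4-N5 rises to a triple bond. C1-C7 drops to a single bond.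

What should this cost, and what should it pay? The forecaster reasoned that forming the nitrogen-nitrogen triple bond would dominate the driving force. It reasoned that conjugation of the new diene with the nitrophenyl ring and the ester would stabilise it further. The forecaster expected a strongly downhill reaction. The forecaster reasoned that the barrier should sit below that of an all-carbon ring splitting, because the departing fragment would gain so much. It thought that two sigma bonds stretching with little new bonding would still exact a cost. It also judged that the aryl and ester groups could reach conjugation with the developing double bonds and lower the barrier somewhat.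

Now I fix the ground for the numbers. Energies are given in electronic energy at ωB97M-V/def2-TZVP//B3LYP-D3(BJ)/def2-SVP in the gas phase, unless something else is named, and a barrier is counted from the reactant at its lowest located minimum.

I begin with the bare electronic energy. The calculation gives the step a 12.4 kcal/mol barrier in electronic energy above the reactant at its lowest located minimum at ωB97M-V/def2-TZVP//B3LYP-D3(BJ)/def2-SVP in the gas phase. As for the height of the climb, the blind forecast of 31.0 kcal/mol for the barrier in electronic energy above the reactant at its lowest located minimum at ωB97M-V/def2-TZVP//B3LYP-D3(BJ)/def2-SVP in the gas phase lies 18.6 kcal/mol over the calculated value.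

I move on to the other kinds of energy. Zero-point energy is the vibrational energy that a molecule keeps even in its lowest vibrational state. With that term included, the saddle point stands at a 10.4 kcal/mol barrier in electronic energy with zero-point energy above the reactant at its lowest located minimum at ωB97M-V/def2-TZVP//B3LYP-D3(BJ)/def2-SVP in the gas phase. Going from electronic energy to electronic energy with zero-point energy at B3LYP-D3(BJ)/def2-SVP in the gas phase lowers the barrier, counted from the reactant at its lowest located minimum, by 2.0 kcal/mol. Enthalpy is my next stop, and there I find a 10.7 kcal/mol barrier in enthalpy above the reactant at its lowest located minimum at ωB97M-V/def2-TZVP//B3LYP-D3(BJ)/def2-SVP in the gas phase. Harmonic free energy brings me to a 10.3 kcal/mol barrier in free energy (harmonic, 1 atm) above the reactant at its lowest located minimum at ωB97M-V/def2-TZVP//B3LYP-D3(BJ)/def2-SVP in the gas phase. Going from electronic energy to free energy (harmonic, 1 atm) at B3LYP-D3(BJ)/def2-SVP in the gas phase lowers the barrier, counted from the reactant at its lowest located minimum, by 2.1 kcal/mol. Now the low modes: their treatment after Grimme gives me a 10.3 kcal/mol barrier in free energy (low modes after Grimme, 1 atm) above the reactant at its lowest located minimum at ωB97M-V/def2-TZVP//B3LYP-D3(BJ)/def2-SVP in the gas phase. The standard state is the last thing I change, and I arrive at a 10.3 kcal/mol barrier in free energy (low modes after Grimme, 1 M) above the reactant at its lowest located minimum at ωB97M-V/def2-TZVP//B3LYP-D3(BJ)/def2-SVP in the gas phase.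

Where does the step lead? The step has a reaction energy in electronic energy between the minima at the two ends of the path at B3LYP-D3(BJ)/def2-SVP in the gas phase that comes to -32.3 kcal/mol. It also has a reaction energy in electronic energy between the minima at the two ends of the path at ωB97M-V/def2-TZVP//B3LYP-D3(BJ)/def2-SVP in the gas phase that comes to -37.8 kcal/mol. I finish with a reaction energy in electronic energy between the separate, relaxed molecules of the two sides at ωB97M-V/def2-TZVP//B3LYP-D3(BJ)/def2-SVP in the gas phase that comes to -36.3 kcal/mol. The blind forecast of -42.0 kcal/mol for the reaction energy in electronic energy between the separate, relaxed molecules of the two sides at ωB97M-V/def2-TZVP//B3LYP-D3(BJ)/def2-SVP in the gas phase lies 5.7 kcal/mol under the calculated value.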